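The forecaster could see the structures and the bonds that change, and it could see no number from the calculation. What, then, does the drawing alone offer? The step as drawn is `FC(F)/[C:8](=[CH:4]\COC[CH:3]=[CH2:1])[CH:5]=[CH2:2]>>FC(F)[C:8]1=[CH:5][CH2:2][CH2:1][C@@H:3]2COC[C@@H:4]21`. As drawn, from left to right, this step is an intramolecular Diels-Alder reaction.

What has to be read off first is the connectivity. The four carbons C2, C5, C8 and C4 form a chain of two conjugated double bonds, and C8 carries the difluoromethyl group. C1 and C3 make up the terminal double bond, and C3 is tied back to C4 through a methylene, an ether oxygen and a second methylene. Two bonds form, C4-C3 and C2-C1. C8-C5 rises to a double bond, while C4-C8, C5-C2 and C3-C1 each drop to a single bond. The product holds a six-membered carbon ring fused to a five-membered ring that contains the oxygen.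

What could be inferred from that much? The forecaster reasoned that neither reacting unit was strongly activated. It thought the barrier would be set mainly by the cost of curling the chain into shape and folding the tether. The forecaster argued that the tether would pull C4 and C3 together and make that bond the more advanced one. It expected C2-C1, between the two unsubstituted ends, to trail slightly. The forecaster judged that both new bonds would still be stretched well beyond full single bonds. It concluded that the transition state would be central.

Each of those claims needs its own test, and the height of the climb comes first. Before any height can be named, its terms must be fixed: unless the sentence names something else, read every energy as free energy (low modes after Grimme, 1 atm) at ωB97M-V/def2-TZVP on geometries from B3LYP-D3(BJ)/def2-SVP in the gas phase and every barrier as measured from the minimum at the reactant end of the path. Does the height depend on the method chosen? Level after level on the same structures (the saddle point and the minima on both sides, from B3LYP-D3(BJ)/def2-SVP), the barrier in free energy (low modes after Grimme, 1 atm) above the minimum at the reactant end of the path in the gas phase reads 21.1 kcal/mol at B3LYP-D3(BJ)/def2-SVP, 26.3 kcal/mol at B3LYP/6-31G(d), 21.0 kcal/mol at B3LYP-D3(BJ)/6-31G(d), 24.6 kcal/mol at M06-2X/def2-TZVP and 25.5 kcal/mol at ωB97M-V/def2-TZVP. The blind forecast of 27.0 kcal/mol for the barrier in free energy (low modes after Grimme, 1 atm) above the minimum at the reactant end of the path at ωB97M-V/def2-TZVP//B3LYP-D3(BJ)/def2-SVP in the gas phase came out 1.5 kcal/mol too high, which counts as a hit.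

What lies at the far end of the path? The calculation arrives at a reaction energy of -34.6 kcal/mol at ωB97M-V/def2-TZVP//B3LYP-D3(BJ)/def2-SVP in the gas phase, in free energy (low modes after Grimme, 1 atm), between the minima at the two ends of the path.

Next comes the geometry of the saddle point, one new bond at a time. The optimised structure has a C4-C3 distance of 2.25 Å at the transition state, and the path ends at a C4-C3 distance of 1.56 Å at the product end of the path. The blind forecast of 2.15 Å for C4-C3 at the transition state came out 0.10 Å too short, which counts as a hit. The second new bond stands at a C2-C1 distance of 2.33 Å, and the path ends at a C2-C1 distance of 1.54 Å at the product end of the path. The blind forecast of 2.35 Å for C2-C1 at the transition state came out 0.02 Å too long, which counts as a hit.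

A distance is still an indirect measure of bonding, so what do the electrons say? For this question, by bond order is meant the Wiberg bond order in the IAO basis, by charge the IAO charge, at B3LYP-D3(BJ)/def2-SVP. The bond order of C4-C3 at the transition state, 0.30, and that of C2-C1, 0.33, are about the same. The central bond and one drawn double bond of the chain stand at a C8-C5 bond order of 1.33 at the transition state and a C4-C8 bond order of 1.47. On the remaining two, the saddle point has a C5-C2 bond order of 1.55 and a C3-C1 bond order of 1.56.

Does charge move on the carbons that join? The computed structures give a charge of -0.14 e on C4 at the reactant end of the path and a charge of -0.13 e on C4 at the transition state. At the far end of the chain they give a charge of -0.28 e on C2 at the reactant end of the path and a charge of -0.25 e on C2 at the transition state.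

Do the two new bonds move as one? Along the path the bonds change in one stage, and along the path C2-C1 and C4-C3 change together. The calculation assigns a synchronicity of 0.98 at the transition state.

How far along is each bond at the saddle point? C4-C3 has made 31% of its change in bond order at the transition state, and C2-C1 has made 33% of its change in bond order. The two forming bonds have made 32% of their change in bond order on average.

One question remains, the place of the saddle point along the path: the blind forecast that the transition state would be central does not hold: this is an early transition state.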